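I begin with the ring in which the bonds change, and I read it off the reaction: `CC(=O)[CH:4]=[N+:7]=[N-:9].CC[CH:2]=[S:5]>>CC[C@@H:2]1[N:9]=[N:7][C@@H:4](C(C)=O)[S:5]1`. Five atoms make it up: C4, N7, N9, C2 and S5. As drawn, from left to right, this step is a 1,3-dipolar cycloaddition of a diazo compound to a thiocarbonyl group. Partner A is `CC(=O)[CH:4]=[N+:7]=[N-:9]`, which bears C4, N7 and N9, and partner B is `CC[CH:2]=[S:5]`, which bears C2 and S5.

Now I go through the drawing. C4 bears one hydrogen and the carbonyl group. C2 bears one hydrogen and an ethyl group. N7 has a formal plus charge and N9 a formal minus charge. In the product both charges are gone. Two bonds have to form: C4-S5 and N9-C2. C4-N7 drops to a single bond. S5-C2 drops to a single bond. N7-N9 is drawn double on both sides. That is the bookkeeping done.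

My questions are plain. Do the two new bonds form in one go? Does one run ahead of the other? Where does the charge go? I leave these open and move to the saddle point.

The transition state has a single imaginary frequency of 363i cm-1. I take the forming bonds next, and there I find lengths of 2.45 Å for C4-S5 and 2.13 Å for N9-C2 at the transition state. The path closes with C4-S5 at 1.84 Å at the product end of the path and N9-C2 at 1.47 Å.

How far has each bond come? The charges are IAO charges and the bond orders are of Wiberg's kind, in the IAO basis, at B3LYP-D3(BJ)/def2-SVP. C4-S5 stands at 36% of its change in bond order at the transition state, and N9-C2 stands at 38% of its change in bond order. Inside the ring I also read a bond order of 1.30 for C4-N7, a bond order of 1.51 for S5-C2 and a bond order of 2.26 for N7-N9.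

Does one new bond run ahead? N9-C2 and C4-S5 are about equally far along at the transition state, with a synchronicity of 0.97 at the transition state. Along the path N9-C2 and C4-S5 change together, and the path has a single stage. Where between the two ends does the saddle point lie? The saddle point is early.

Now the orbitals. Which gap is the narrower one? The gap from the HOMO of partner B to the LUMO of partner A at B3LYP-D3(BJ)/def2-SVP, 4.0 eV, is smaller than the gap from the HOMO of partner A to the LUMO of partner B at B3LYP-D3(BJ)/def2-SVP, 4.7 eV. And where does the charge actually go at the saddle point? Partner A has given up 0.12 e of charge at the transition state, and partner B has taken up 0.12 e of charge at the transition state.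

I turn to energies. What follows is free energy (low modes after Grimme, 1 atm) at ωB97M-V/def2-TZVP on geometries from B3LYP-D3(BJ)/def2-SVP in the gas phase wherever nothing else is named, with each barrier counted from the separated molecules. How high is the climb? The calculation gives a barrier in free energy (low modes after Grimme, 1 atm) above the separated molecules at ωB97M-V/def2-TZVP//B3LYP-D3(BJ)/def2-SVP in the gas phase that comes to 23.6 kcal/mol.

What does it cost, in electronic energy, to bend each partner into shape? The electronic distortion energy of partner B at B3LYP-D3(BJ)/def2-SVP in the gas phase, 6.6 kcal/mol, is smaller than that of partner A, 18.1 kcal/mol. The two bent partners meet with an electronic interaction energy of -19.8 kcal/mol between the two distorted partners at the transition state at B3LYP-D3(BJ)/def2-SVP in the gas phase.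

Where does the step end? It ends with a reaction energy in free energy (low modes after Grimme, 1 atm) between the separate, relaxed molecules of the two sides at ωB97M-V/def2-TZVP//B3LYP-D3(BJ)/def2-SVP in the gas phase that comes to -11.6 kcal/mol.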